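Take the drawn structures and read off what sits on the reacting atoms. Here is the cyanomethyl member as drawn: `O=[N+]([O-])c1ccc([C:3]#[N+:6][CH2-:1])cc1.N#CC[C:2]#[CH:7]>>N#CC[C:2]1=[CH:7][CH2:1][N:6]=[C:3]1c1ccc([N+](=O)[O-])cc1`. On the left you see `[CH2-:1][N+:6]#[C:3]c1ccc([N+](=O)[O-])cc1`, the molecule both members share. Its C3 carries the para-nitrophenyl group, C1 is a methylene end drawn with the negative charge, and N6 between them is drawn with the positive one. The partner is `[CH:7]#[C:2]CC#N`. Its C7 carries only a hydrogen, its C2 carries the cyanomethyl group, and C2-C7 is a triple bond. In the second member the partner is `[CH:7]#[C:2]c1ccoc1`, with a 3-furyl group on C2 and everything else unchanged. Where does the change sit, then? On C2 itself, an atom that gains a bond. You have two new bonds to watch: C3-C2 forms, and C1-C7 forms. Each product as drawn holds a five-membered ring.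

What would you expect from the structures alone? The forecaster reasoned that conjugation with the furan ring would lower the empty orbital of the alkyne and spread the charge expected on C2. The forecaster thought that the cyano group would act through its saturated carbon by induction alone and leave that charge no outlet. The forecaster expected the 3-furyl member to have the lower barrier and guessed a figure for the gap.

Here the level is ωB97M-V/def2-TZVP//B3LYP-D3(BJ)/def2-SVP in the gas phase, energies are told in electronic energy and a barrier is measured from the separated molecules, save where something else is named. The blind forecast that the 3-furyl member would have the lower barrier does not hold: the barrier in electronic energy above the separated molecules at ωB97M-V/def2-TZVP//B3LYP-D3(BJ)/def2-SVP in the gas phase for the cyanomethyl member, 4.7 kcal/mol, is lower than that for the 3-furyl member, 8.4 kcal/mol. On the size of the gap, the blind forecast of 1.5 kcal/mol for the gap by which the 3-furyl member would lie below the other, both barriers taken in electronic energy above the separated molecules at ωB97M-V/def2-TZVP//B3LYP-D3(BJ)/def2-SVP in the gas phase, came out 5.2 kcal/mol too large. Set the two members side by side: the barrier in electronic energy above the separated molecules at ωB97M-V/def2-TZVP//B3LYP-D3(BJ)/def2-SVP in the gas phase of the 3-furyl member lies 3.7 kcal/mol above that of the cyanomethyl member.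

Now look at the two transition states. The change stands on C2. The bond to ask about next is C3-C2. C3-C2 at the transition state of the cyanomethyl member, 2.45 Å, is shorter than that bond at the transition state of the 3-furyl member, 2.58 Å. At the other end of the alkyne, C1-C7 at the transition state of the 3-furyl member, 2.35 Å, is shorter than that bond at the transition state of the cyanomethyl member, 2.45 Å.

You need one convention for the next questions: bond orders are Wiberg bond orders in the IAO basis, at B3LYP-D3(BJ)/def2-SVP. How far have the two bonds come? The mean share of their change in bond order that the two forming bonds have made at the transition state of the cyanomethyl member, 20%, and that at the transition state of the 3-furyl member, 19%, are about the same. How evenly do they change? The synchronicity at the transition state of the 3-furyl member, 0.66, is smaller than that at the transition state of the cyanomethyl member, 0.92. What of the cyanomethyl member alone? C1-C7 and C3-C2 are about equally far along at the transition state of the cyanomethyl member. And the place on the path? The transition state is early in both members.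

Where does the step end? The reaction energy in electronic energy between the separate, relaxed molecules of the two sides at ωB97M-V/def2-TZVP//B3LYP-D3(BJ)/def2-SVP in the gas phase for the 3-furyl member, -96.7 kcal/mol, is higher than that for the cyanomethyl member, -98.4 kcal/mol.

Which distance goes with the barrier in this pair?

In this pair the lower barrier in electronic energy above the separated molecules at ωB97M-V/def2-TZVP//B3LYP-D3(BJ)/def2-SVP in the gas phase goes with the longer C1-C7 distance at the transition state.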